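`Fc1cc(F)cc([CH2:9][OH:4])c1.C[N:5]=[CH2:3]>>Fc1cc(F)cc([CH:9]=[O:4])c1.C[NH:5][CH3:3]`

`COC(OC)[CH2:9][OH:4].C[N:5]=[CH2:3]>>COC(OC)[CH:9]=[O:4].C[NH:5][CH3:3]`

Taken from left to right as drawn, the one reaction is an uncatalysed transfer of two hydrogens from an alcohol to an imine and so is the other.

One thing is swapped between these two: the group on C9, a 3,5-difluorophenyl ring in the 3,5-difluorophenyl member and a dimethoxymethyl group in the dimethoxymethyl member. The left-hand side of the 3,5-difluorophenyl member holds the alcohol `[OH:4][CH2:9]c1cc(F)cc(F)c1`, and that of the dimethoxymethyl member holds the alcohol `COC([CH2:9][OH:4])OC`; the partner in both is the imine `[CH2:3]=[N:5]C`. On the right-hand side stand the aldehyde `[O:4]=[CH:9]c1cc(F)cc(F)c1` in the 3,5-difluorophenyl member and the aldehyde `COC([CH:9]=[O:4])OC` in the dimethoxymethyl member, each beside the amine `C[NH:5][CH3:3]`. In both reactions, H9-C3 and H4-N5 are new on the right-hand side, while H9-C9 and O4-H4 are gone. C9-O4 rises to a double bond, and C3-N5 drops to a single bond. On each side the changed group is attached directly to C9, an atom whose bonds change. C3 and N5 lie in the other molecule, and the group has no bond to either. In the 3,5-difluorophenyl member a ring carbon is the atom bonded to C9, and the two fluorines stand on ring carbons that have no bond to C9. In the dimethoxymethyl member the atom bonded to C9 is a carbon that bears the two methoxy groups.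

What is compared throughout is the electronic reaction energy in the gas phase; two reaction energies within 1.0 kcal/mol of each other are too close to call; otherwise the more negative one is named as the lower; for both members the reaction energy is taken between the separate, relaxed molecules of the two sides, right-hand side less left-hand side; the structures of reactants and products were optimised once, at B3LYP-D3(BJ)/def2-SVP, and both levels use them. At B3LYP/def2-SVP the 3,5-difluorophenyl member shows a reaction energy of -11.8 kcal/mol, the dimethoxymethyl member one of -3.7 kcal/mol; the difference comes to 8.1 kcal/mol, and the lower value belongs to the 3,5-difluorophenyl member. At B3LYP-D3(BJ)/def2-SVP the reaction energy of the 3,5-difluorophenyl member is -11.6 kcal/mol and that of the dimethoxymethyl member -3.6 kcal/mol: the 3,5-difluorophenyl member is lower in reaction energy by 8.0 kcal/mol. Run the dimethoxymethyl member's reaction forwards and the 3,5-difluorophenyl member's backwards, on paper: the energy of that exchange is the dimethoxymethyl member's reaction energy less the 3,5-difluorophenyl member's. On going from B3LYP/def2-SVP to B3LYP-D3(BJ)/def2-SVP the reaction energy of the 3,5-difluorophenyl member shifts by +0.2 kcal/mol, the one of the dimethoxymethyl member by +0.1 kcal/mol; the difference between the two changes by 0.1 kcal/mol, from +8.1 kcal/mol to +8.0 kcal/mol. For this class the count runs over 166 pairs, which draw on 154 reactions: the median sizes are 0.5 kcal/mol for the shift of a reaction energy and 0.2 kcal/mol for the change of a difference; in eight pairs out of ten the change stays at 0.6 kcal/mol or less; 115 pairs can be ranked at B3LYP/def2-SVP, and at B3LYP-D3(BJ)/def2-SVP the ranking is unchanged in 107, reversed in none and lost, as too close, in 8; this pair was itself counted. For a pair of the class that was not counted, carry the difference at B3LYP/def2-SVP over unchanged; eight times out of ten the difference at B3LYP-D3(BJ)/def2-SVP lies within 0.6 kcal/mol of that; of the 115 ranked pairs the ranking survives in 107; single reaction energies are shifted at least twice as much, 0.5 kcal/mol against 0.2 kcal/mol in the median; what is measured is the change of level, not the error of either level. This pair: a change of 0.1 kcal/mol in the difference, within the 0.6 kcal/mol that covers eight pairs in ten; the 3,5-difluorophenyl member stays the lower member, at B3LYP/def2-SVP and at B3LYP-D3(BJ)/def2-SVP.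

How often such an estimate holds was counted on some computed cases of the class; for further cases it may hold less often.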